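A: Take the drawing: `C1(/C(=N/CC[OH:1])C=C(O)c2ccccc21)=O.C[C:2]([n+:8]1ccc(N(C)C)cc1)=O.O=[C:7]([O-:9])C(C)C>>c12C(/C(=N/CC[O:1][C:2](C)=O)C=C(O)c2cccc1)=O.[OH:9][C:7](=O)C(C)C.N(C)(C)c1cc[n:8]cc1`. The forecaster thought of the acetyl dimethylaminopyridinium as a very strong electrophile.

B: Which atoms carry the change?

A: N8 is the ring nitrogen of the acetyl dimethylaminopyridinium and bears the positive charge, and C2 is its acetyl carbon. O1 is the hydroxyl oxygen on the side chain of the substrate, and O9 is the negatively charged oxygen of the isobutyrate. In the drawing O1-C2 and H1-O9 form, while C2-N8 and O1-H1 break.

B: What kind of step is this?

A: As drawn, the step is an acyl transfer from an acyl pyridinium ion to an alcohol, with a carboxylate taking the proton.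

B: And what was the reasoning on the barrier?

A: The forecaster was given the drawings, the changing bonds, the method and what was asked, and no number. The forecaster pictured a tight ion pair in the gas phase. Part of the barrier should come from loosening that electrostatic attraction. The forecaster reasoned that neutralising the charges would keep this cost in check. The dimethylamino group should temper the electrophile somewhat, and the pyridine should be a good leaving group.

B: And the geometry?

A: The forecaster argued that a neutral alcohol is a poor nucleophile until it has largely given up its proton. The forecaster took the carboxylate to be by far the stronger base in the gas phase, which is true against the neutral alcohol but not against its alkoxide, the more basic rival for the proton. On the forecaster's premise, H1-O9 should be only slightly longer than a normal hydroxyl bond at the saddle point. The forecaster reasoned that O1-C2 should be clearly longer than a finished single bond because the carbonyl carbon is only beginning to pyramidalise. The forecaster judged that an alkoxide-like oxygen attacking a cationic carbon forms its bond at long range, though not an extreme one.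

B: What do the values rest on?

A: The energies and coordinates are those of a neural network potential, OrbMol v2. The potential was built to copy ωB97M-V with def2-TZVPD. A small network taught on like steps at the potential's target DFT level adjusted the electronic energies and left the geometries unchanged. The scale is gas-phase electronic energy, from the minimum at the start of the path; at the reactant end the molecules lie together as one complex.

B: What is the barrier?

A: The calculation returns a barrier that comes to 7.7 kcal/mol. The blind guess of 9.0 kcal/mol for the barrier turned out 1.3 kcal/mol too high. The start is one located arrangement of the partners, in one conformer, which need not be the lowest.

B: And the energy of the step as a whole?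

A: This step has a -9.1 kcal/mol reaction energy from the first minimum to the last, with the products together as one complex.

B: Now the bonds that break. What happens to the bond to the pyridine nitrogen?

A: C2-N8 shows C2-N8 of length 1.47 Å at the path's reactant end, next to C2-N8 measuring 1.55 Å at the saddle. The hydroxyl bond shows O1-H1 at 0.99 Å at the reactant end, next to O1-H1 measuring 1.22 Å at the saddle point.

B: How do the bonding numbers look at the transition state?

A: The Wiberg bond orders come from GFN2-xTB. The broken bonds give a C2-N8 bond order of 0.78 at the transition state and an O1-H1 bond order of 0.37. The carboxylate carbon and its oxygen give a C7-O9 bond order of 1.36. The two new bonds give an O1-C2 bond order of 0.45 and an H1-O9 bond order of 0.45.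

B: What are the lengths of the new carbon-oxygen bond?

A: The computed structure shows an O1-C2 separation of 1.79 Å at the saddle point, and the product has O1-C2 at 1.37 Å at the end of the path. The blind guess of 1.70 Å for O1-C2 at the saddle lay 0.09 Å too short.

B: And the proton on the carboxylate oxygen?

A: The saddle point has H1-O9 at 1.19 Å at the saddle point, and the product has H1-O9 measuring 0.99 Å at the product end. The blind guess of 1.10 Å for H1-O9 at the saddle proved 0.09 Å too short. Electronic energies include no zero-point energy, and a hydrogen moves in this step. Not drawn is a hydrogen bond at all three points, from a hydroxyl hydrogen that stays on its atom to an oxygen (one bond from C7). At the end of this path the pyridine has left the carbon; a shallow tetrahedral adduct on the way is not ruled out at the reference level.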